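Student: What happens when the oxygen of this molecule takes a hydrogen from its own chain, and how high is the barrier to that step?

Tutor: Let us read the drawing together, one atom at a time: `CN(C)[CH2:9][CH2:2][N+:6](C)(C)[O-:1]>>CN(C)[CH:9]=[CH2:2].C[N:6](C)[OH:1]`. On the left stands a single molecule, a two-carbon chain with a nitrogen at each end. C9 carries a dimethylamino group, two hydrogens and C2. C2 is a methylene carbon, and its other heavy neighbour is N6. N6 bears two methyl groups and O1, with a formal positive charge on N6 and a formal negative charge on O1, so the molecule is neutral overall. One of the two hydrogens on C9 is named H9, and that is the hydrogen your question is about. Trace the connection from the oxygen: O1 is joined to N6, N6 to C2, C2 to C9, and C9 to H9. The oxygen therefore reaches for a hydrogen on the carbon that carries the other nitrogen.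

Now look at the right side, where there are two molecules. One is `[CH2:2]=[CH:9]N(C)C`, with C9 and C2 joined by a double bond and the dimethylamino group still on C9. The other is `C[N:6](C)[OH:1]`, in which N6 keeps its two methyl groups and O1 now carries the former H9, with no formal charges left anywhere. Setting the two sides against each other, H9 has changed its partner from C9 to O1, and the chain has parted from N6, so one molecule has become two. The calculation treats all of this as a single step, with one saddle point between the two ends, and your question about height belongs to that saddle point.

No structure was relaxed in a solvent: each number there rests on single points at the gas-phase geometries and is set against the gas phase; energies are electronic, at B3LYP-D3(BJ)/def2-SVP, the barrier counted from the minimum at the reactant end of the path; 0.5 kcal/mol or less counts as about the same. For this step the calculation finds a barrier of 20.1 kcal/mol in the gas phase. In the conductor-like model acetonitrile raises the barrier by 5.3 kcal/mol and toluene raises it by 2.9 kcal/mol. In SMD acetonitrile raises the barrier by 3.9 kcal/mol and toluene raises it by 1.7 kcal/mol. Between the conductor-like model and SMD the barrier differs most for acetonitrile: by 1.4 kcal/mol, SMD's being the lower. By charge is meant the IAO charge. The named atoms are O1 and N6 of the charged nitrogen-oxygen unit, C2 and C9 of the chain, and H9 on C9; at them H9-O1 forms, H9-C9 breaks, C2-N6 breaks, and C9-C2 rises to a double bond. At the transition state the named atoms bear 0.21 e less charge, signs aside, than at the reactant end of the path. Take 100 steps computed alike whose named atoms bear over 0.10 e less charge, signs aside, at the transition state: acetonitrile in the conductor-like model lowers the barrier in 31 of them, leaves it about the same in 36 and raises it in 33; this step is among the 33 with the higher barrier; in SMD acetonitrile raises this step's barrier. On the same geometries the more reliable ωB97M-V/def2-TZVP gives this step a gas-phase barrier of 27.9 kcal/mol.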